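Question: what does "the barrier" mean for the cycloaddition `Br[C:4]([CH:9]=[CH2:3])=[CH2:8].O=[N+]([O-])[CH:5]=[CH2:1]>>O=[N+]([O-])[C@@H:5]1[CH2:8][C:4](Br)=[CH:9][CH2:3][CH2:1]1`, and which numbers can carry that name?

Two bonds have to be made: C3-C1 forms and C8-C5 forms. In return C3-C9 drops to a single bond, C4-C8 drops to a single bond and C1-C5 drops to a single bond, while C9-C4 rises to a double bond. The partners are `C=CC(=C)Br` and `C=C[N+](=O)[O-]`, the product is the cyclohexene `O=[N+]([O-])[C@H]1CCC=C(Br)C1`, and at the endo transition state the reacting atoms form a ring of six atoms. There is one saddle point. How high does it stand, in which kind of energy, and counted from where?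

A convention comes before any value: unless something else is named, an energy here is an electronic energy at ωB97M-V/def2-TZVP on geometries from B3LYP-D3(BJ)/def2-SVP in the gas phase, and a barrier is counted from the separated molecules. Under it the calculation gives a barrier in electronic energy above the separated molecules at ωB97M-V/def2-TZVP//B3LYP-D3(BJ)/def2-SVP in the gas phase that comes to 16.4 kcal/mol.

Now the kind of energy is changed while the zero stays. With the vibrational ground level included, the computed value is a barrier in electronic energy with zero-point energy above the separated molecules at ωB97M-V/def2-TZVP//B3LYP-D3(BJ)/def2-SVP in the gas phase that comes to 18.3 kcal/mol. The thermal step leads to a barrier in enthalpy above the separated molecules at ωB97M-V/def2-TZVP//B3LYP-D3(BJ)/def2-SVP in the gas phase that comes to 17.5 kcal/mol. The next kind brings a barrier in free energy (harmonic, 1 atm) above the separated molecules at ωB97M-V/def2-TZVP//B3LYP-D3(BJ)/def2-SVP in the gas phase that comes to 31.7 kcal/mol. How are soft vibrations to be handled? In the treatment after Grimme the entropy of every vibration lies between that of a harmonic oscillator and that of a free rotor, moving toward the rotor as the vibration gets softer, while zero-point energy and enthalpy stay harmonic. With it the saddle point has a barrier in free energy (low modes after Grimme, 1 atm) above the separated molecules at ωB97M-V/def2-TZVP//B3LYP-D3(BJ)/def2-SVP in the gas phase that comes to 32.2 kcal/mol. Which standard state is meant? Keeping all modes harmonic and changing the standard state, one finds a barrier in free energy (harmonic, 1 M) above the separated molecules at ωB97M-V/def2-TZVP//B3LYP-D3(BJ)/def2-SVP in the gas phase that comes to 29.8 kcal/mol.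

What remains is the starting point of the count. The two partners form a complex ahead of the saddle point, and this complex is a zero of its own. Counted from there, the same saddle point has a barrier in electronic energy above the complex of the two partners at ωB97M-V/def2-TZVP//B3LYP-D3(BJ)/def2-SVP in the gas phase that comes to 18.0 kcal/mol. The corresponding free energy is a barrier in free energy (harmonic, 1 M) above the complex of the two partners at ωB97M-V/def2-TZVP//B3LYP-D3(BJ)/def2-SVP in the gas phase that comes to 22.9 kcal/mol. As for the distance between the two zeros on the geometry level, counted from the complex of the two partners the barrier in electronic energy at B3LYP-D3(BJ)/def2-SVP in the gas phase is 2.8 kcal/mol higher than counted from the separated molecules. The depth of the complex is no sharp number here: in a double-zeta basis close partners borrow each other's basis functions, and that lowers both the complex and the transition state by a few kcal/mol against the separated molecules.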